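`CC[C:1](=[O:9])/[CH:4]=[C:3](/C)[O:6][C:5](=O)CC#N`

C5 is a carbonyl carbon that carries a methylene with the cyano group on it, and it is bonded to O6. O6 sits on C3, which bears a methyl group and a double bond to C4. C4 is joined to C1, which bears an ethyl group and the ketone oxygen O9. The change as drawn is `CC[C:1](=[O:9])/[CH:4]=[C:3](/C)[O:6][C:5](=O)CC#N>>CC/[C:1]([O:9][C:5](=O)CC#N)=[CH:4]/[C:3](C)=[O:6]`. O9-C5 forms and O6-C5 breaks. C1-C4 rises to a double bond, and C3-O6 rises to a double bond as well. O9-C1 drops to a single bond, and C4-C3 drops to a single bond.

The step drawn here, read from left to right, is a 1,5-shift of an acyl group between the two oxygens of an enol ester of a 1,3-dicarbonyl compound.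

What should the barrier depend on? The forecaster pictured O9 attacking C5 as O6 departed. It reasoned that the cyano group made the acyl carbon more electrophilic, which should ease the attack by O9. The forecaster also pictured a polarized transition structure. It expected the acyl carbon to approach a tetrahedral arrangement between two partly bonded oxygens.

What should the two ends do? The forecaster reasoned that both were enol esters of the same diketone. They should differ only in which carbon carries the ketone. Both alkenes should stay trisubstituted and both carbonyls should stay conjugated. The forecaster expected the product to lie marginally lower, with the ethyl group on the enol carbon that carries the ester.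

How high is the saddle point? The level is ωB97M-V/def2-TZVP//B3LYP-D3(BJ)/def2-SVP in the gas phase and the energies are given in electronic energy, unless something else is named; a barrier is counted from the reactant at its lowest located minimum. For this step the calculation gives a barrier of 11.8 kcal/mol in electronic energy above the reactant at its lowest located minimum at ωB97M-V/def2-TZVP//B3LYP-D3(BJ)/def2-SVP in the gas phase. The blind forecast of 26.0 kcal/mol for the barrier in electronic energy above the reactant at its lowest located minimum at ωB97M-V/def2-TZVP//B3LYP-D3(BJ)/def2-SVP in the gas phase came out 14.2 kcal/mol too high.

What happens to that figure in other kinds of energy? Adding the vibrational ground state brings a barrier of 11.5 kcal/mol in electronic energy with zero-point energy above the reactant at its lowest located minimum at ωB97M-V/def2-TZVP//B3LYP-D3(BJ)/def2-SVP in the gas phase. Next comes a barrier of 11.0 kcal/mol in enthalpy above the reactant at its lowest located minimum at ωB97M-V/def2-TZVP//B3LYP-D3(BJ)/def2-SVP in the gas phase. The step then shows a barrier of 12.4 kcal/mol in free energy (harmonic, 1 atm) above the reactant at its lowest located minimum at ωB97M-V/def2-TZVP//B3LYP-D3(BJ)/def2-SVP in the gas phase. The change of standard state brings a barrier of 12.4 kcal/mol in free energy (harmonic, 1 M) above the reactant at its lowest located minimum at ωB97M-V/def2-TZVP//B3LYP-D3(BJ)/def2-SVP in the gas phase.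

The treatment of low modes after Grimme gives each vibration an entropy between that of a harmonic oscillator and that of a free rotor, the closer to the rotor the softer the vibration, while zero-point energy and enthalpy stay harmonic. With this treatment the step has a barrier of 12.2 kcal/mol in free energy (low modes after Grimme, 1 atm) above the reactant at its lowest located minimum at ωB97M-V/def2-TZVP//B3LYP-D3(BJ)/def2-SVP in the gas phase. The other standard state gives a barrier of 12.2 kcal/mol in free energy (low modes after Grimme, 1 M) above the reactant at its lowest located minimum at ωB97M-V/def2-TZVP//B3LYP-D3(BJ)/def2-SVP in the gas phase.

From where is the count made? The minimum at the reactant end of the path is a starting point of its own, and from it the step has a barrier of 11.8 kcal/mol in electronic energy above the minimum at the reactant end of the path at ωB97M-V/def2-TZVP//B3LYP-D3(BJ)/def2-SVP in the gas phase.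

Where does the step lead? It ends with a reaction energy in electronic energy between the separate, relaxed molecules of the two sides at ωB97M-V/def2-TZVP//B3LYP-D3(BJ)/def2-SVP in the gas phase that comes to 0.4 kcal/mol. The blind forecast of -0.5 kcal/mol for the reaction energy in electronic energy between the separate, relaxed molecules of the two sides at ωB97M-V/def2-TZVP//B3LYP-D3(BJ)/def2-SVP in the gas phase came out 0.9 kcal/mol too low, which counts as a hit. The path has a reaction energy in electronic energy between the minima at the two ends of the path at ωB97M-V/def2-TZVP//B3LYP-D3(BJ)/def2-SVP in the gas phase that comes to 0.6 kcal/mol. It also has a reaction energy in electronic energy between the minima at the two ends of the path at B3LYP-D3(BJ)/def2-SVP in the gas phase that comes to 0.7 kcal/mol.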